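`COC(=O)[CH:9]=[N+:3]=[N-:4].N#CC[N:1]=[CH2:8]`

Reading the left side of the drawing, the methyl ester group and one hydrogen sit on the diazo carbon C9, two hydrogens make C8 a methylene end, and a cyanomethyl group sits on the imine nitrogen N1: `COC(=O)[CH:9]=[N+:3]=[N-:4].N#CC[N:1]=[CH2:8]>>COC(=O)[C@@H:9]1[N:3]=[N:4][N:1](CC#N)[CH2:8]1`. As drawn, from left to right, this step is a 1,3-dipolar cycloaddition of a diazo compound to an imine.

The left side holds two separate molecules, both neutral overall. In the diazo compound, the ester is joined to C9 through its carbonyl carbon, and the chain of three atoms C9, N3 and N4 has N3 in the middle, with a formal plus charge on N3 and a formal minus charge on N4. In the imine, C8 and N1 share a double bond, and the cyanomethyl group is joined to N1 through its methylene carbon, with the cyano group on that carbon.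

The right side holds one molecule, a ring of five atoms that runs C9, N3, N4, N1, C8 and back to C9. The diazo compound gives three of these atoms and the imine gives two. Two bonds are new: C9-C8 forms between the ester-bearing carbon and the methylene end, and N4-N1 forms between the end nitrogen of the diazo chain and the imine nitrogen. C9-N3 drops to a single bond, and C8-N1 drops to a single bond. The product is drawn with no formal charges, and C9 is a stereocentre drawn in one configuration.

For both reaction energies the reactant side's energy is taken off the product side's: a difference between the separate, relaxed molecules of the two sides; the class is one in which two molecules become one; the geometries, the harmonic frequencies and the energies all come from one level, B3LYP-D3(BJ)/def2-SVP in the gas phase. A correction of +4.5 kcal/mol leads from this step's reaction energy of -21.1 kcal/mol in electronic energy to -16.6 kcal/mol with zero-point energy. Zero-point energy is what vibrations hold even at absolute zero; one molecule made from two has more vibrations than the two had together. Taking every class together, over 22,029 computed steps in which two molecules become one, none larger than 28 non-hydrogen atoms, the corrections centre on a median of +4.5 kcal/mol, with four in five between +3.4 kcal/mol and +5.6 kcal/mol; where no class is known, add 4.5 kcal/mol to the electronic reaction energy and keep a margin of 1.1 kcal/mol. That count is mostly of cycloadditions, though, and a whole class of any kind can lie outside its margin. The 68 steps counted for this class have their median correction at +4.9 kcal/mol, and four in five of the corrections lie between +4.3 kcal/mol and +5.5 kcal/mol; this step's own correction lies inside that range. The reaction energy with zero-point energy of a further step of this class is estimated by its electronic reaction energy plus 4.9 kcal/mol, the margin being 0.6 kcal/mol, as far as that range reaches from the median; a margin here is on the correction alone, not on the reaction energy's own accuracy. For this step the coarser estimate, -16.6 kcal/mol, meets the computed value to the tenth. With the class's median instead, -21.1 kcal/mol plus 4.9 kcal/mol makes -16.2 kcal/mol, 0.4 kcal/mol away from the computed -16.6 kcal/mol, inside the class's margin of 0.6 kcal/mol; the nearer estimate is the coarser one.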